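`O=c1o[cH:6][cH:3][cH:1][c:2]1C(F)(F)F.[CH:4]#[CH:8]>>O=C1O[C@H:6]2[CH:3]=[CH:1][C@:2]1(C(F)(F)F)[CH:4]=[CH:8]2`

`O=c1o[cH:6][cH:3][cH:1][c:2]1C(F)(F)F.FC(F)(F)[C:4]#[CH:8]>>O=C1O[C@@H:6]2[CH:3]=[CH:1][C@@:2]1(C(F)(F)F)[C:4](C(F)(F)F)=[CH:8]2`

Each of the two reactions drawn here, read from left to right, is a Diels-Alder reaction of a 2-pyrone with an alkyne.

The hydrogen member and the trifluoromethyl member differ at one spot: C4 of the alkyne carries a hydrogen atom in the hydrogen member and a trifluoromethyl group in the trifluoromethyl member. The alkyne of the hydrogen member is plain acetylene; in the trifluoromethyl member it is a terminal alkyne, with a hydrogen atom still on C8. The other partner is the same pyrone in both. It is a six-membered ring that holds one ring oxygen and a carbonyl carbon. Going round from the carbonyl carbon, the ring runs through C2, C1, C3 and C6 to the ring oxygen. C2 bears a trifluoromethyl group of its own, and that group stays put in both members. Two bonds form, C2-C4 and C6-C8, and no bond breaks as drawn. C1-C3 rises to a double bond, C2-C1 and C3-C6 each drop to a single bond, and C4-C8 goes from a triple bond to a double bond. The changed group sits directly on C4, an atom that gains a bond. Each product is a bridged bicyclic lactone with C2 and C6 as its bridgeheads. One bridge is C1-C3, another is C4-C8, and the third is the carbonyl carbon with the ring oxygen. In the product of the trifluoromethyl member, trifluoromethyl groups stand on the neighbouring atoms C2 and C4.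

At 1.0 kcal/mol or less a gap counts as too close to call; the energies in both media rest on the geometries optimised in the gas phase; the kind of energy and the level stay the same throughout: electronic energy, at B3LYP-D3(BJ)/def2-SVP; for either member a barrier is the height above the separated molecules.

In the gas phase the barrier is 17.9 kcal/mol for the hydrogen member and 19.2 kcal/mol for the trifluoromethyl member: the two lie 1.3 kcal/mol apart, and the hydrogen member has the lower barrier.

The hydrogen member's barrier stands at 18.8 kcal/mol and the trifluoromethyl member's at 19.2 kcal/mol in a conductor-like polarizable continuum model of toluene; with 0.4 kcal/mol between the two, the barriers are too close to call.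

Set against the gas phase, the conductor-like model of toluene moves the hydrogen member's barrier by +0.9 kcal/mol and the trifluoromethyl member's by 0.0 kcal/mol: the gap (the trifluoromethyl member's barrier less the hydrogen member's) goes from +1.3 kcal/mol to +0.4 kcal/mol and so moves by 0.9 kcal/mol.

Taking the counted pairs of the class together, 533 pairs of 315 reactions, by size, the median move is 0.7 kcal/mol for a barrier and 0.2 kcal/mol for a gap, and eight gaps of ten move by 0.5 kcal/mol or less; among the 344 pairs with a called gap in the gas phase the order is the same in the conductor-like model of toluene for 320, the other way round for none and too close to call for 24; this pair is one of those counted.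

For a further pair of this class, the gap in the gas phase stands for the gap in the conductor-like model of toluene, give or take 0.5 kcal/mol in eight cases of ten; a single barrier is another matter: its median move, 0.7 kcal/mol, is at least twice the gap's, 0.2 kcal/mol; these numbers are on the change of medium alone, not on how true the continuum model is.

With 0.9 kcal/mol, the move of this pair's gap lies beyond the allowance of 0.5 kcal/mol; the hydrogen member has the lower barrier in the gas phase; in the conductor-like model of toluene the two are too close to call.

How often such an estimate holds was counted on some computed cases of the class; for further cases it may hold less often.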